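Dear colleague, look first at what sits around the amide link in this compound. On the nitrogen side sit a hydrogen and a benzene ring, and that ring carries a methyl group on the carbon beside the point of attachment. On the carbonyl side sit the oxygen and a stereocentre bearing a phenyl ring and a urea nitrogen. The urea runs on to a second benzene ring with a chlorine in the meta position. Here it is: `c1ccc[c:1](C)[c:4]1[NH:3][C:2]([C@H](NC(=O)Nc1cc(Cl)ccc1)c1ccccc1)=[O:5]`

What happens here is a rotation about the carbon-nitrogen bond of an N-aryl amide. The moving part is C2-N3. C2 holds O5 and the stereocentre, while N3 holds H3 and the ring carbon C4, whose neighbour C1 bears the methyl group. Both energies and geometries rest on OrbMol v2, a neural network potential.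

The drawing leaves several things open. Which neighbour of N3 faces O5 at each end of the turn, and where do they go in between? Does C2-N3 stretch on the way up? Does N3 stay in the plane of its neighbours or fold out of it? Does C2-O5 respond? And what does the methylated ring do meanwhile?

Take the neighbours of N3 first. C4 and H3 trade places: C4 is on the side of O5 at the outset, H3 at the finish. At the top C4 and H3 straddle the carbonyl plane and lean toward O5. The torsion O5-C2-N3-H3 reads 69° at the top, against about 175° at the outset and about 5° at the finish. The torsion O5-C2-N3-C4 reads -65° at the top, against about 5° at the outset and about 180° at the finish.

Now the bonds and the nitrogen. At the outset C2-N3 is 1.36 Å, at the top 1.43 Å, at the finish 1.36 Å. At the top the sum of the three bond angles at N3 comes to about 345°; it is 359° at the outset and 360° at the finish. At the top C2-O5 is 1.20 Å; it is 1.22 Å at the outset and 1.22 Å at the finish.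

Then the ring. C4-N3 turns as well on the way, and the tilt about C4-N3, counted from flat, moves from about 25° through about 20° at the top to about 70°. OrbMol v2 stands in for ωB97M-V in def2-TZVPD.

That leaves the energies along this path. Values are gas-phase electronic energy, counted from the starting minimum. The turn passes over a saddle point 18.0 kcal/mol above the start. The path began from a single initial conformer. End minus start is 0.2 kcal/mol, too little to call one the lower. Just one of the two paths over the top was calculated.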